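`CC[CH:1]=[C:7]=O.CCC(C)=[C:3]=[O:6]`

At the labelled atoms, C1-C3 forms, C7-O6 forms, C1-C7 drops to a single bond and C3-O6 drops to a single bond. These atoms belong to two molecules. The one is ethylketene, `CC[CH:1]=[C:7]=O`, in which C1 is joined by a double bond to C7, and C7 by a double bond to an unlabelled oxygen atom. C1 carries one hydrogen and an ethyl group; C7 has no neighbours beyond C1 and that oxygen. The other is ethylmethylketene, `CCC(C)=[C:3]=[O:6]`. Its central carbon is C3, with a double bond to O6 on one side and a double bond to an unlabelled carbon on the other. That unlabelled carbon stands next to C3, bears an ethyl group and a methyl group, and has no hydrogen. The product is `CC/C(C)=[C:3]1\[C@@H:1](CC)[C:7](=O)[O:6]1`. It contains a four-membered ring with one oxygen atom in it. Going round that ring, C3 is joined to C1, C1 to C7, C7 to O6, and O6 back to C3. C7 keeps its unlabelled oxygen as a carbonyl group outside the ring, so the ring is a cyclic ester with O6 as its ring oxygen. C3 keeps its double bond to the unlabelled carbon, which now stands outside the ring and still bears the ethyl and methyl groups. C1 is a saturated ring carbon between C3 and C7, with its hydrogen and its ethyl group in place, and the drawn product specifies its configuration. For this reaction's class there is a card, counted over 30 reactions that we computed ourselves; as drawn, each is a [2+2] cycloaddition of two ketenes to a 4-alkylidene beta-lactone (the diketene type), and each has a path that joins its two ends; all of them pair ketene or a monosubstituted ketene with a disubstituted ketene, and have 11 to 14 non-hydrogen atoms in all. The level is ωB97M-V/def2-TZVP//B3LYP-D3(BJ)/def2-SVP in the gas phase, the energies are electronic, and a barrier counts from the separated molecules. The card's barriers have a median of 16.6 kcal/mol; eight of ten lie between 10.9 kcal/mol and 21.1 kcal/mol. As an estimate for a member left out, the median of the others has a mean absolute error of 3.7 kcal/mol; for 33% of the members it lies within two kcal/mol. The card's estimate for this reaction, made without it, comes to 16.6 kcal/mol. The barrier from the calculation itself is 19.6 kcal/mol. Against the card's middle eight tenths this barrier lies inside the span. The estimate came out 3.0 kcal/mol too low, a miss smaller than the card's mean error of 3.7 kcal/mol. At the saddle point, C1-C3 measures 1.65 Å to 2.11 Å in eight of ten of the card's reactions, 1.91 Å by the card's estimate and 1.61 Å in the calculation; C7-O6 measures 2.09 Å to 2.48 Å in eight of ten of the card's reactions, 2.35 Å by the card's estimate and 2.43 Å in the calculation. By how far its bonds have changed, this is a central transition state.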